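The ketene `O=[C:8]=[CH:7]F` carries one fluorine and one hydrogen on its terminal carbon C7, and the neighbouring carbon C8 is double-bonded both to C7 and to the ketene oxygen. The aldehyde `CC(C)(C)OC[CH:9]=[O:4]` has a hydrogen on its carbonyl carbon C9 and the carbonyl oxygen O4, and C9 is also bonded to a methylene group. That methylene group bears an ether oxygen, and the ether oxygen bears a tert-butyl group. The fluorine thus stands directly on a carbon that gains a new bond, whereas the ether oxygen stands one carbon away from C9. The reaction as drawn is `O=[C:8]=[CH:7]F.CC(C)(C)OC[CH:9]=[O:4]>>CC(C)(C)OC[C@H:9]1[C@@H:7](F)[C:8](=O)[O:4]1`. Reading the two sides against each other gives the bond changes. C7-C9 forms, joining the fluorine-bearing carbon of the ketene to the aldehyde carbon. C8-O4 forms, joining the central ketene carbon to the aldehyde oxygen. C7-C8 drops to a single bond, and C9-O4 drops to a single bond. The drawn product therefore holds a four-membered ring of C9, C7, C8 and O4, made up of three carbons and one oxygen. C8 keeps its oxygen as an exocyclic carbonyl group, so the ring is a lactone. C7 keeps its fluorine and its hydrogen, and C9 keeps its hydrogen and the side chain. Both C7 and C9 are drawn as stereocentres in the product. No bond of the side chain changes. What barrier does this step carry?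

Energies are electronic, at B3LYP-D3(BJ)/def2-SVP; the barrier is counted from the complex of the two partners; each number in a solvent rests on single points at the gas-phase geometries and is set against the gas phase; 0.5 kcal/mol or less counts as about the same. For this step the calculation gives a barrier of 13.6 kcal/mol in the gas phase. In the conductor-like model acetonitrile raises the barrier by 0.6 kcal/mol and toluene raises it by 0.3 kcal/mol: the second counts as about the same as in the gas phase. In SMD acetonitrile raises the barrier by 0.3 kcal/mol and toluene raises it by 0.2 kcal/mol: both count as about the same as in the gas phase. The conductor-like model and SMD lie within 0.5 kcal/mol of each other in the barrier, for each solvent. Charges are IAO charges. As drawn, C7 is the fluorine-bearing ketene carbon, C8 the central ketene carbon, C9 the aldehyde carbon and O4 the aldehyde oxygen; C7-C9 and C8-O4 form, and C7-C8 and C9-O4 each drop to a single bond. At the transition state the labelled atoms bear about as much charge, signs aside, as at the reactant end of the path. In every 100 steps computed alike whose labelled atoms bear about as much charge, signs aside, at the transition state, acetonitrile in the conductor-like model lowers the barrier in 48, raises it in 17 and leaves it about the same in 35: this step belongs to the 17 with the higher barrier; in SMD acetonitrile leaves this step's barrier about the same.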